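Which bonds change in the step `C1CC[C:4]([CH3:6])([O:7][CH:8]=[O:5])C1>>C1CC[C:4](=[CH2:6])C1.[O:7]=[CH:8][OH:5]`, and what are the molecules on its two sides? C4 is a carbon of a five-membered ring, and besides its two ring neighbours it bears the methyl carbon C6 and the ester oxygen O7. The step drawn here, read from left to right, is an ester pyrolysis (syn elimination of an acid from a carboxylic or carbonic ester). The reactant `[CH3:6][C:4]1([O:7][CH:8]=[O:5])CCCC1` is a formate ester: O7 links C4 to C8, and C8 carries one hydrogen and the carbonyl oxygen O5. C6 carries three hydrogens, among them H6. On the product side stand two separate molecules, methylenecyclopentane `[CH2:6]=[C:4]1CCCC1` and formic acid `[O:7]=[CH:8][OH:5]`. H6 passes from C6 to O5: the H6-O5 bond is new and the H6-C6 bond is gone. The C4-O7 bond is gone as well. C6-C4 rises to a double bond, O7-C8 rises to a double bond, and C8-O5 drops to a single bond. O7 is the carbonyl oxygen of the acid, and O5 carries its hydroxyl hydrogen. Both levels are run on one set of geometries, from B3LYP-D3(BJ)/def2-SVP; electronic energies in the gas phase are used throughout; a reaction energy is the difference between the separate, relaxed molecules of the two sides. For this step the calculation gives a reaction energy of 16.7 kcal/mol at B3LYP/def2-SVP and of 22.0 kcal/mol at B3LYP-D3(BJ)/def2-SVP, a shift of +5.3 kcal/mol. Within the class, over 220 counted steps, the shift has a median of +4.8 kcal/mol, eight of ten from +3.9 kcal/mol to +6.5 kcal/mol; this step is among those counted and lies inside that span. For a further step of this class, the class's rule gives that step's reaction energy at B3LYP-D3(BJ)/def2-SVP as the one at B3LYP/def2-SVP plus 4.8 kcal/mol; 1.7 kcal/mol is the margin (how far that span reaches from its median); such a margin covers the move from one level to the other and says nothing of the error left at the second. For this step the rule yields 16.7 kcal/mol plus 4.8 kcal/mol, that is 21.5 kcal/mol; the value computed at B3LYP-D3(BJ)/def2-SVP is 22.0 kcal/mol; the two values lie 0.5 kcal/mol apart, inside the margin.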